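`C[C:8](O)=[O:4].C[CH2:7][N:9]=O`

Notes to self on the ethyl transfer between acetic acid and nitrosoethane. The ring to keep in view is the ring of four reacting atoms at the transition state: C8, O4, C7, N9. The whole step, with labels, is `C[C:8](O)=[O:4].C[CH2:7][N:9]=O>>C[C:8](O)([O:4][CH2:7]C)[N:9]=O`.

What the drawings say. In `C[C:8](O)=[O:4]` C8 is the carboxyl carbon, and O4 is the oxygen drawn with a double bond to it. In `C[CH2:7][N:9]=O` C7 is the methylene carbon of the ethyl group, and it is bonded to the nitroso nitrogen N9. In the product `C[C:8](O)([O:4][CH2:7]C)[N:9]=O` C8 carries four substituents: its methyl group, the hydroxyl group, the ethoxy oxygen O4 and the nitroso nitrogen N9. Reading across the arrow, N9-C8 forms and C7-O4 forms, while C7-N9 breaks. C8-O4 drops to a single bond. So the ethyl group leaves nitrogen and ends up on oxygen, and the nitrogen takes a place on the carboxyl carbon.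

Questions I want answered on the way along the path. Where do the four atoms stand at the start of the stretch in which the bonds change, and what is the energy there? Where does the transition state lie, and how high is it? Do the two new bonds change together or one after the other? What does the product end look like?

Two conventions, so that I do not misread my own notes afterwards: unless something else is named, an energy here is an electronic energy at B3LYP-D3(BJ)/def2-SVP in the gas phase, and a barrier is counted from the complex of the two partners. Also, by bond order is meant the Wiberg bond order in the IAO basis.

Start at the reactant end, and look at the two contacts across the ring and at the bond that still holds the ethyl group on nitrogen: 1% into the stretch of the path in which the bonds change, the electronic energy at B3LYP-D3(BJ)/def2-SVP in the gas phase stands at 12.3 kcal/mol above the complex of the two partners; N9-C8 is 2.21 Å long (bond order 0.10), C7-O4 is 2.63 Å long (0.01), C7-N9 is 1.52 Å long (0.95).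

Next thing to locate is the top of the profile. In the calculation, the transition state comes at 69% of the stretch of the path in which the bonds change. The computed path has a barrier in electronic energy above the complex of the two partners at B3LYP-D3(BJ)/def2-SVP in the gas phase that comes to 62.7 kcal/mol. A single-point energy on the same geometries gives a barrier in electronic energy above the complex of the two partners at ωB97M-V/def2-TZVP//B3LYP-D3(BJ)/def2-SVP in the gas phase that comes to 68.9 kcal/mol.

Now the timing of the two new bonds. For the pair that closes the ring on either side, along the path C7-O4 lags behind N9-C8.

Finally the product end. The things to check are whether the ethyl carbon is still within reach of nitrogen, and what the two new bonds look like: 100% into the stretch of the path in which the bonds change, the electronic energy at B3LYP-D3(BJ)/def2-SVP in the gas phase stands at 37.8 kcal/mol above the complex of the two partners; N9-C8 is 1.51 Å long (bond order 0.87), C7-O4 is 1.64 Å long (0.83), C7-N9 is 2.37 Å long (0.04).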